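`C=C1[N-:3][N@@+:6]1(C)N.[H][H]`

I start with the bonds. N3-Ha forms. N3-Hb forms. N6-N3 breaks. Ha-Hb breaks. Four changes, and every one of them touches either N3 or a hydrogen.

Now the structures. One reactant is `C=C1[N-:3][N@@+:6]1(C)N`. It holds a three-membered ring of one carbon and two nitrogens. The ring carbon carries a methylene group outside the ring. N3 bears the negative formal charge. N6 bears the positive one, along with a methyl group and an amino group. The other reactant is dihydrogen, `[H][H]`.

The product is `C=C([NH2:3])[N:6](C)N`. I read it atom by atom. N3 now holds both Ha and Hb, so it has become an amino group on the former ring carbon. N6 keeps its methyl and its amino group and stays bonded to that same carbon. The ring is open and both formal charges are gone.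

All of this is written as one step, `C=C1[N-:3][N@@+:6]1(C)N.[H][H]>>C=C([NH2:3])[N:6](C)N`. The saddle point and the minima on both sides were optimised at B3LYP-D3(BJ)/def2-SVP in the gas phase. Every other level here is a single point on those geometries.

What do I want to know? How high is the barrier at the level of the geometries? What does each of the other three levels do to it?

I fix the convention before any energy: energies are given in electronic energy at B3LYP-D3(BJ)/def2-SVP in the gas phase, unless something else is named, and a barrier is counted from the separated molecules.

Shifts come next, one level after another. I begin with the same level stripped of its correction term: in electronic energy in the gas phase, the change from B3LYP-D3(BJ)/def2-SVP to B3LYP/def2-SVP//B3LYP-D3(BJ)/def2-SVP raises the barrier, counted from the separated molecules, by 1.6 kcal/mol. Then I turn to another level with another basis set: in electronic energy in the gas phase, the change from B3LYP-D3(BJ)/def2-SVP to M06-2X/def2-TZVP//B3LYP-D3(BJ)/def2-SVP raises the barrier, counted from the separated molecules, by 10.8 kcal/mol. The third level remains, and in electronic energy in the gas phase, the change from B3LYP-D3(BJ)/def2-SVP to ωB97M-V/def2-TZVP//B3LYP-D3(BJ)/def2-SVP raises the barrier, counted from the separated molecules, by 7.1 kcal/mol.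

Now the barriers themselves. For the attack of dihydrogen on N3 as the ring opens, with the saddle point and the minima on both sides kept as optimised at B3LYP-D3(BJ)/def2-SVP, the barrier in electronic energy above the separated molecules in the gas phase comes to 22.9 kcal/mol at B3LYP-D3(BJ)/def2-SVP, 24.5 kcal/mol at B3LYP/def2-SVP, 33.7 kcal/mol at M06-2X/def2-TZVP and 29.9 kcal/mol at ωB97M-V/def2-TZVP.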